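Let us put `C[C:6](=O)[C@@H:4](O)/[CH:7]=[CH:5]\N` on the board and read off what sits where. C6 is the carbonyl carbon of an acetyl group: it carries a methyl group, a doubly bonded oxygen, and a single bond to C4. C4 is a stereocentre that also bears a hydroxyl group. From C4 we walk to C7, and C7 is doubly bonded to C5, which carries the amino group. So the three carbons C4, C7 and C5 make an allyl chain with oxygen on one terminus and nitrogen on the other.

Now the product, `C[C:6](=O)[C@@H:5](N)/[CH:7]=[CH:4]/O`. The acetyl group has changed its place of attachment. C4-C6 breaks, and C6-C5 forms. The double bond moves across the chain as drawn: C4-C7 rises to a double bond, while C7-C5 drops to a single bond. C5 becomes the new stereocentre, bearing the amino group, and C4 ends as the hydroxyl-bearing alkene carbon. At the saddle point the reacting atoms C6, C4, C7 and C5 form a ring of four atoms.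

We located the saddle point and the minima on both sides of it at B3LYP-D3(BJ)/def2-SVP; every other level is a single point on those structures. Before we write any energy, the convention: what follows is electronic energy at B3LYP-D3(BJ)/def2-SVP in the gas phase wherever nothing else is named, with each barrier counted from the minimum at the reactant end of the path.

How high is the barrier for carrying an acyl carbon across an allyl chain in this way, and how does the product minimum compare with the reactant minimum? The geometry's own level yields a 66.5 kcal/mol barrier in electronic energy above the minimum at the reactant end of the path at B3LYP-D3(BJ)/def2-SVP in the gas phase. For the two ends of the path we obtain a reaction energy in electronic energy between the minima at the two ends of the path at B3LYP-D3(BJ)/def2-SVP in the gas phase that comes to 7.0 kcal/mol.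

What remains when the dispersion term is taken away? We then have a 67.0 kcal/mol barrier in electronic energy above the minimum at the reactant end of the path at B3LYP/def2-SVP//B3LYP-D3(BJ)/def2-SVP in the gas phase. Put as a shift, at B3LYP-D3(BJ)/def2-SVP, in electronic energy, the D3(BJ) dispersion term moves the barrier, counted from the minimum at the reactant end of the path, by 0.5 kcal/mol, which counts as about the same.

Next on our list of names comes another level, where the single points yield a 68.4 kcal/mol barrier in electronic energy above the minimum at the reactant end of the path at M06-2X/def2-TZVP//B3LYP-D3(BJ)/def2-SVP in the gas phase. Against our starting level, in electronic energy in the gas phase, the change from B3LYP-D3(BJ)/def2-SVP to M06-2X/def2-TZVP//B3LYP-D3(BJ)/def2-SVP raises the barrier, counted from the minimum at the reactant end of the path, by 1.8 kcal/mol. The two minima here show a reaction energy in electronic energy between the minima at the two ends of the path at M06-2X/def2-TZVP//B3LYP-D3(BJ)/def2-SVP in the gas phase that comes to 5.5 kcal/mol.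

What does the remaining level say of the same saddle point? Its single points come out as a 70.1 kcal/mol barrier in electronic energy above the minimum at the reactant end of the path at ωB97M-V/def2-TZVP//B3LYP-D3(BJ)/def2-SVP in the gas phase. For the minima we write down a reaction energy in electronic energy between the minima at the two ends of the path at ωB97M-V/def2-TZVP//B3LYP-D3(BJ)/def2-SVP in the gas phase that comes to 5.1 kcal/mol. And for the barrier, in electronic energy in the gas phase, the change from B3LYP-D3(BJ)/def2-SVP to ωB97M-V/def2-TZVP//B3LYP-D3(BJ)/def2-SVP raises the barrier, counted from the minimum at the reactant end of the path, by 3.6 kcal/mol.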